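`[CH:7]#[N+:9][O-:5].Cc1cccc(/[CH:3]=[N:1]/C)c1`

The bonds we have to make are C7-N1 and O5-C3, and on the board the whole change stands as `[CH:7]#[N+:9][O-:5].Cc1cccc(/[CH:3]=[N:1]/C)c1>>Cc1cccc([C@@H:3]2[O:5][N:9]=[CH:7][N:1]2C)c1`. Nothing breaks outright as drawn, yet N1-C3 drops to a single bond, and C7-N9, a triple bond on the left, stands as a double bond on the right. The new ring in the product has five atoms: C3, O5, N9, C7 and N1.

As drawn, from left to right, this step is a 1,3-dipolar cycloaddition of a nitrile oxide to an imine.

Now we ask about one saddle point. How high is its barrier, in which kind of energy, and counted from where? What follows is electronic energy at ωB97M-V/def2-TZVP on geometries from B3LYP-D3(BJ)/def2-SVP in the gas phase wherever nothing else is named, with each barrier counted from the separated molecules. Our entry on the board is a 12.8 kcal/mol barrier in electronic energy above the separated molecules at ωB97M-V/def2-TZVP//B3LYP-D3(BJ)/def2-SVP in the gas phase.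

We now go along the kinds of energy, one at a time. Next to it we write a 14.1 kcal/mol barrier in electronic energy with zero-point energy above the separated molecules at ωB97M-V/def2-TZVP//B3LYP-D3(BJ)/def2-SVP in the gas phase. Then comes a 13.3 kcal/mol barrier in enthalpy above the separated molecules at ωB97M-V/def2-TZVP//B3LYP-D3(BJ)/def2-SVP in the gas phase.

The next quantity is the difference between the saddle point and its reactants at a stated temperature and standard state, and it is the quantity that enters a rate constant. The calculation gives a 24.7 kcal/mol barrier in free energy (harmonic, 1 atm) above the separated molecules at ωB97M-V/def2-TZVP//B3LYP-D3(BJ)/def2-SVP in the gas phase. With the low modes treated differently, our entry becomes a 25.5 kcal/mol barrier in free energy (low modes after Grimme, 1 atm) above the separated molecules at ωB97M-V/def2-TZVP//B3LYP-D3(BJ)/def2-SVP in the gas phase. Changing the standard state instead, we write a 22.8 kcal/mol barrier in free energy (harmonic, 1 M) above the separated molecules at ωB97M-V/def2-TZVP//B3LYP-D3(BJ)/def2-SVP in the gas phase. With both changes in place, the board carries a 23.6 kcal/mol barrier in free energy (low modes after Grimme, 1 M) above the separated molecules at ωB97M-V/def2-TZVP//B3LYP-D3(BJ)/def2-SVP in the gas phase.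

Now the starting point of the count. The two molecules can meet in a complex, and that minimum at the reactant end of the path is a zero of its own. From it we count a 17.5 kcal/mol barrier in electronic energy above the complex of the two partners at ωB97M-V/def2-TZVP//B3LYP-D3(BJ)/def2-SVP in the gas phase. The same complex serves as zero for a 20.9 kcal/mol barrier in free energy (harmonic, 1 atm) above the complex of the two partners at ωB97M-V/def2-TZVP//B3LYP-D3(BJ)/def2-SVP in the gas phase.

How far apart do the two zeros lie? Counted from the complex of the two partners the barrier in electronic energy at B3LYP-D3(BJ)/def2-SVP in the gas phase is 5.5 kcal/mol higher than counted from the separated molecules. Keep basis-set superposition in mind: with a double-zeta basis, partners that sit close use each other's basis functions, so the complex and the saddle point both come out a few kcal/mol too low relative to the separated molecules.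

Where does the step lead? The path shows a reaction energy in electronic energy between the minima at the two ends of the path at B3LYP-D3(BJ)/def2-SVP in the gas phase that comes to -30.9 kcal/mol. The same path shows a reaction energy in electronic energy between the minima at the two ends of the path at ωB97M-V/def2-TZVP//B3LYP-D3(BJ)/def2-SVP in the gas phase that comes to -37.8 kcal/mol.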